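I start with the bonds of this step: `Cc1ccc(Sc2nc3ccc(C)cc3cc2[CH:2]=[O:3])cc1.[RuH2:1]<-1<-2(<-[C-]#[O+])<-[P](CC[NH:4]2CC[P]1(C)C)(C)C>>Cc1ccc(Sc2nc3ccc(C)cc3cc2[CH2:2][O-:3])cc1.[RuH+:1]<-1<-2(<-[C-]#[O+])<-[P](C)(CC[NH:4]1CC[P]2(C)C)C`. As the drawing has it, C2-H1 forms, and Ru1-H1 breaks. The drawing shows a hydride transfer from ruthenium to a carbonyl carbon, which gives an ion pair. The acceptor is an aldehyde, C2 with O3, on a quinoline ring. A sulfur atom joins a tolyl group to that ring, on the carbon beside the one that bears the aldehyde. The ring also holds a methyl group. Behind both geometries and energies stands OrbMol v2, a neural network potential. In the drawing an arrow marks a bond for which the ligand gives both electrons. The ligands of Ru1 at the start include carbon monoxide and an amine pincer with two dimethylphosphino arms. Each arm closes a five-membered ring with N4 and Ru1. Ru1 holds a second hydride besides H1, and N4 carries H4. In the end form of the drawing, O3 carries the negative charge and Ru1 the positive one. At the start the two drawn molecules form a single complex.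

I have questions. How far has H1 gone at the saddle point? Has H4 come near O3 there? What happens between H1 and Ru1 at the end? How tall is the climb, and where does the end lie? No bond lengths are given for the start and the end, as too few were checked.

I turn to the saddle point and follow H1 first. C2-H1 is 1.61 Å at the saddle point, and at the saddle point Ru1-H1 stands at 1.75 Å. At the transition state the angle Ru1-H1-C2 comes to 144°. Now I look at the amine side. At the transition state O3···H4 stands at 2.06 Å, and N4-H4 reads 1.03 Å at the saddle. The angle N4-H4-O3 is 142° at the saddle. I check the aldehyde and the amine on the metal as well. O3-C2 measures 1.24 Å at the transition state, and at the transition state Ru1-N4 measures 2.18 Å.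

Then I go to the last point. At the end H1 still bridges to Ru1, a contact that is not drawn. H4 stays on N4, and at the end it holds O3 in an ion pair, and its own move was not followed.

Now I take the energies. OrbMol v2 imitates ωB97M-V/def2-TZVPD, and a small network taught at this level on like steps corrected the electronic energies. The electronic energies hold no zero-point energy, while a hydrogen moves in this step. Numbers mean gas-phase electronic energy, measured from the first minimum. I find that the step climbs over a 5.4 kcal/mol barrier. The barrier counts from a single arrangement and conformer of the partners, and a lower one is not ruled out. The second minimum sits 3.2 kcal/mol above the first. In one direction, forward or back, the barrier lies near the error of the method. Only this one step of the cycle was calculated.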